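How do the bonds change in `O=[S:3]1(=O)[CH2:4][CH:6]=[C:2](C(F)(F)F)[C@@H:1]1c1ccccc1>>O=[S:3]=O.FC(F)(F)/[C:2]([CH:6]=[CH2:4])=[CH:1]/c1ccccc1`, and how far along its path does the saddle point of this step lie?

Start with the bonds that have to go, and read them off the labels: C4-S3 breaks and C1-S3 breaks. Those are the two bonds that join sulfur to carbon in the reactant, and no bond between a new pair of atoms forms anywhere in the step.

As drawn, from left to right, this step is a cheletropic loss of sulfur dioxide from a 3-sulfolene to a diene.

Now let us walk round the ring of the reactant, atom by atom, and see what each one carries. It is a five-membered ring of one sulfur and four carbons, and the way round it runs S3, C4, C6, C2, C1 and back to S3. S3 bears two oxygens, each drawn with a double bond, and they stay on it: the sulfur leaves with both of them as `O=S=O`. C4 is a methylene carbon with two hydrogens. C6 has one hydrogen and is joined to C2 by the one carbon-carbon double bond of the ring. C2 has no hydrogen and carries the trifluoromethyl group. C1 carries one hydrogen and a phenyl group, and it is the stereocentre of the reactant as drawn.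

Next, look at the other side of the arrow. In the product the four carbons C4, C6, C2 and C1 stand as an open chain. C4-C6 rises to a double bond. C2-C1 rises to a double bond. C6-C2 drops to a single bond. Every group stays where it was: C4 has its two hydrogens, C6 its one hydrogen, C2 the trifluoromethyl group, and C1 its hydrogen and the phenyl group. In the diene `[CH2:4]=[CH:6]/[C:2](=[CH:1]\c1ccccc1)C(F)(F)F`, then, both groups stand on the double bond between C2 and C1, while C4 is a methylene end.

Go back to the two breaking bonds, C4-S3 and C1-S3, and compare their carbon ends as drawn. One is a methylene carbon. The other bears the phenyl group and lies next to the carbon that bears the trifluoromethyl group.

Energies are electronic, at B3LYP-D3(BJ)/def2-SVP in the gas phase, counted from the minimum at the reactant end of the path; how far a bond has come means the share made of its change in Wiberg bond order between the path's two ends. This step's barrier is 19.6 kcal/mol and its reaction energy +0.3 kcal/mol. The saddle point in numbers: C4-S3 2.27 Å (bond order 0.36) and C1-S3 2.48 Å (bond order 0.25). On the mean the two breaking bonds have come 58% of their way at the saddle point; the 408 steps of its class computed alike show a median of 54%, eight of ten between 50% and 58%: this step lies at the upper edge of that span, within a point of its end. Halved at the median of their reaction energies, +1.1 kcal/mol, these steps show a median of 54% at the saddle points of the half with the lower reaction energies and of 55% in the other half: within a point of each other: in this class the two halves do not part; this step is of the half with the lower reaction energies. Three classes computed alike, in the order of their median reaction energies, each with that median and with the median of how far the bonds have come at its saddle points: 158 steps of the kind a 1,3-dipolar cycloaddition of an azimine to an alkyne: -51.5 kcal/mol, 30%; 43 steps of the kind a retro-Diels-Alder loss of an alkene from a bicyclooctadiene to an arene: -10.3 kcal/mol, 50%; this step's own class, 408 steps: +1.1 kcal/mol, 54%. In this step's class the bonds have come within 4 points of the class's median in eight of ten or more of the steps: so much to allow for on a next step of the class. With the geometries unchanged, a better level, ωB97M-V/def2-TZVP, gives this step a barrier of 34.4 kcal/mol and a reaction energy of +12.4 kcal/mol. At ωB97M-V/def2-TZVP the median reaction energy for this step's class would be about +14 kcal/mol in place of +1.1 kcal/mol.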